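A: Look at the groups beside the axis in `c1([n+](c2cc(ccc2[n+]([c:1]1[NH:2][C:6](CCCCl)=[O:3])[O-:5])Cl)[O-])C#N`, molecule A: C6 carries a chloropropyl chain, and N2 sits on C1 of a quinoxaline ring system. The ring nitrogen bonded to C1 holds O5, the ring carbon on the other side of C1 holds a cyano group, and the fused benzene ring carries a chlorine atom.

B: The step, each time, is a rotation about the carbon-nitrogen bond in an N-aryl amide.

A: Then take `c1cc(cc(c1)-c1ccccc1)CNC(c1ccc(-n2c(=O)[c:9](c[nH]2)[NH:10][C:7](=[O:11])C)cc1)=O`, molecule B, next. Here C7 carries a methyl group, and C9 belongs to a pyrazolone ring, flanked by the ring carbonyl carbon and a ring carbon bearing hydrogen. Beyond that, a ring nitrogen holds a benzene ring, which leads through a second amide and a methylene group to a biphenyl unit.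

B: In `c1(ccc(/C=C/[C:13]([NH:12][c:16]2sc3c(c2)c(Nc2ccc(Cl)c(c2)Cl)ncn3)=[O:15])cc1)O`, molecule C, C13 carries an alkene that leads to a hydroxyphenyl ring. C16 belongs to the thiophene part of a thienopyrimidine and is bonded to its sulfur atom, while the fused pyrimidine ring holds a dichlorophenylamino group.

A: How do the barriers rank?

B: OrbMol v2 (a neural network potential) provided geometries and energies.

A: Take the geometries first. At the outset C1 of molecule A stands on the side of O3, and at the finish H2 does. C6-N2 of molecule A moves from 1.40 Å through 1.48 Å at the top to 1.40 Å. The contact H2···O5 of molecule A moves from 2.1 Å through 3.6 Å at the top to 3.4 Å. C1-N2 of molecule A turns as well on the way.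

B: The side of O11 of molecule B is held by C9 at the outset and by H10 at the finish. C7-N10 of molecule B moves from 1.37 Å through 1.47 Å at the top to 1.38 Å. A turn about N10-C9 of molecule B comes with the motion.

A: C16 and H12 of molecule C trade places: C16 is on the side of O15 at the outset, H12 at the finish. C13-N12 of molecule C moves from 1.38 Å through 1.45 Å at the top to 1.39 Å. The group joined through N12-C16 of molecule C turns as well.

B: The potential was built to copy ωB97M-V in def2-TZVPD.

A: Now for the energies.

B: The zero is the starting minimum, with gas-phase electronic energy.

A: The first profile gives a barrier of 7.5 kcal/mol for molecule A.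

B: A single starting conformer stands behind each barrier.

A: The end of molecule A lies 3.7 kcal/mol above the start.

B: One transition state was computed in each molecule, and others may exist.

A: The calculation places a saddle point 13.0 kcal/mol above the start for molecule C. The end of molecule C lies at 0.2 kcal/mol against the start, which counts as level.

B: The last profile contains a climb of 19.9 kcal/mol to the saddle point for molecule B. The step of molecule B ends 6.8 kcal/mol above its start.

A: The barriers rise in the order molecule A, molecule C, molecule B.

B: Do the distant rings and chains count in those numbers?

A: The molecules differ in more than the groups beside the axis.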